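`C/[C:5](O[C:6](O)=[CH2:3])=[CH:4]\[NH2:8]`

Notes to self on the bookkeeping: C3-H8 forms and C6-C5 forms, while N8-H8 breaks. The drawn structures also show that N8-C4 rises to a double bond, C5-C4 drops to a single bond, and C6-C3 drops to a single bond.

The reactant is `C/[C:5](O[C:6](O)=[CH2:3])=[CH:4]\[NH2:8]`. C5 carries a methyl group and an oxygen atom, and that oxygen links it to C6. C6 holds a hydroxyl group and the terminal methylene C3. On the other side C5 is joined to C4, which bears the amino nitrogen N8 with H8 on it.

The product is `[H]/[N:8]=[CH:4]/[C:5]1(C)O[C:6]1(O)[CH3:3]`. C5, C6 and the bridging oxygen now make a three-membered ring, C3 has become a methyl group, and N8 is an imine nitrogen.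

At the saddle point the reacting atoms H8, N8, C4, C5, C6 and C3 form a ring of six atoms. The hydrogen shift and the ring closure belong to the same step.

Convention for everything below: the level is B3LYP-D3(BJ)/def2-SVP in the gas phase and the energies are given in electronic energy, unless something else is named; a barrier is counted from the minimum at the reactant end of the path.

The saddle point and the minima on both sides were optimised at that level, and every other level is a single point on those geometries. Open questions: How high is the barrier at the geometry's own level? What does each of the other levels give? What does the dispersion term do? Where do the two ends of the path lie relative to each other?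

Starting at the geometry's own level, the calculation finds a 61.3 kcal/mol barrier in electronic energy above the minimum at the reactant end of the path at B3LYP-D3(BJ)/def2-SVP in the gas phase. Leaving the dispersion term out, the step has a 62.8 kcal/mol barrier in electronic energy above the minimum at the reactant end of the path at B3LYP/def2-SVP//B3LYP-D3(BJ)/def2-SVP in the gas phase. Next in line is a 63.9 kcal/mol barrier in electronic energy above the minimum at the reactant end of the path at M06-2X/def2-TZVP//B3LYP-D3(BJ)/def2-SVP in the gas phase. Then comes a 63.8 kcal/mol barrier in electronic energy above the minimum at the reactant end of the path at ωB97M-V/def2-TZVP//B3LYP-D3(BJ)/def2-SVP in the gas phase.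

Now the reaction energies, in the same order of levels. The optimised end points show a reaction energy of 1.5 kcal/mol in electronic energy between the minima at the two ends of the path at B3LYP-D3(BJ)/def2-SVP in the gas phase. The same level minus the dispersion term has a reaction energy of 1.7 kcal/mol in electronic energy between the minima at the two ends of the path at B3LYP/def2-SVP//B3LYP-D3(BJ)/def2-SVP in the gas phase. The third entry is a reaction energy of -1.0 kcal/mol in electronic energy between the minima at the two ends of the path at M06-2X/def2-TZVP//B3LYP-D3(BJ)/def2-SVP in the gas phase. The fourth entry is a reaction energy of -2.4 kcal/mol in electronic energy between the minima at the two ends of the path at ωB97M-V/def2-TZVP//B3LYP-D3(BJ)/def2-SVP in the gas phase.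

Finally the shifts of the barrier. On the dispersion term: at B3LYP-D3(BJ)/def2-SVP, in electronic energy, the D3(BJ) dispersion term lowers the barrier, counted from the minimum at the reactant end of the path, by 1.5 kcal/mol. For the third level, set against B3LYP-D3(BJ)/def2-SVP, M06-2X/def2-TZVP//B3LYP-D3(BJ)/def2-SVP raises the barrier, counted from the minimum at the reactant end of the path, by 2.6 kcal/mol, both in electronic energy in the gas phase. For the fourth level, set against B3LYP-D3(BJ)/def2-SVP, ωB97M-V/def2-TZVP//B3LYP-D3(BJ)/def2-SVP raises the barrier, counted from the minimum at the reactant end of the path, by 2.4 kcal/mol, both in electronic energy in the gas phase.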